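`[CH:3]#[N+:2][O-:9].O=C1C=CC(=O)N1C[CH:7]=[CH2:4]>>O=C1C=CC(=O)N1C[C@@H:7]1[O:9][N:2]=[CH:3][CH2:4]1`

`Br[C:3]#[N+:2][O-:9].O=C1C=CC(=O)N1C[CH:7]=[CH2:4]>>O=C1C=CC(=O)N1C[C@H:7]1[O:9][N:2]=[C:3](Br)[CH2:4]1`

As drawn, from left to right, either reaction is a 1,3-dipolar cycloaddition of a nitrile oxide to an alkene.

The two structures differ in one group: the atom on C3 of the nitrile oxide is hydrogen in the hydrogen member and bromine in the bromo member. In both members the nitrile oxide is the three-atom chain of C3, N2 and O9, with C3 triple-bonded to N2, a formal positive charge on N2 and a formal negative charge on O9. The alkene partner is the same in both: a maleimide ring whose nitrogen carries an allyl group, with C7 as the internal alkene carbon and C4 as the terminal methylene end. The carbon-carbon double bond of the maleimide ring and its two carbonyl groups are drawn alike on both sides of each reaction. Two bonds form, C3-C4 and O9-C7, and no drawn connection between atoms breaks. C4-C7 drops to a single bond, and C3-N2 is drawn as a triple bond in the reactant and as a double bond in the product. The varied group sits directly on C3, an atom of the new bond C3-C4. Each product is an isoxazoline, a ring of five atoms: O9, N2, C3, C4 and C7. In it, C7 bears the methylene link to the maleimide nitrogen, and C3 carries the varied group.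

For either member a barrier is the height above the separated molecules; the geometries come from the gas phase for both media; every barrier below is an electronic energy at B3LYP-D3(BJ)/def2-SVP; which barrier is the lower is said only for gaps over 1.0 kcal/mol. The barriers in the gas phase are 7.1 kcal/mol for the hydrogen member and 2.5 kcal/mol for the bromo member: the bromo member has the lower barrier, by 4.6 kcal/mol. In a conductor-like polarizable continuum model of toluene the barrier is 8.5 kcal/mol for the hydrogen member and 4.0 kcal/mol for the bromo member; between the two lies a gap of 4.5 kcal/mol, the bromo member being the lower. From the gas phase to the conductor-like model of toluene the hydrogen member's barrier moves by +1.4 kcal/mol and the bromo member's by +1.5 kcal/mol; the gap between the two, counted as the bromo member's barrier less the hydrogen member's, changes from -4.6 kcal/mol to -4.5 kcal/mol, by 0.1 kcal/mol. Across 781 counted pairs of 884 reactions in this class, a single barrier moves by a median of 0.9 kcal/mol, the gap of a pair by a median of 0.2 kcal/mol, signs left aside; eight of ten gaps stay within 0.4 kcal/mol; the order that is called in the gas phase, in 445 pairs, stands in the conductor-like model of toluene in 420, is turned round in none and is too close to call in 25; the count takes in this pair too. When a further pair of the class is taken up, the gap in the conductor-like model of toluene is usually found within 0.4 kcal/mol of the gap in the gas phase; a single barrier is another matter: its median move, 0.9 kcal/mol, is at least twice the gap's, 0.2 kcal/mol; these numbers leave aside how near the continuum model comes to the truth. Worked on this pair: a move of 0.1 kcal/mol, within the allowance of 0.4 kcal/mol; the bromo member has the lower barrier in the gas phase and in the conductor-like model of toluene alike: the order holds.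

How often such an estimate holds was counted on some computed cases of the class; for further cases it may hold less often.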